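`c1ccc([CH:9]=[N+:2]=[N-:1])cc1.C[C:4](C)=[S:3]`

Let us start with the ring on the board: five reacting atoms, C9, N2, N1, C4 and S3, closing around one saddle point. The step as drawn is `c1ccc([CH:9]=[N+:2]=[N-:1])cc1.C[C:4](C)=[S:3]>>C[C:4]1(C)[N:1]=[N:2][C@H:9](c2ccccc2)[S:3]1`. C9 carries the phenyl ring and the diazo nitrogens, and C4 carries two methyl groups and the sulfur S3. Two bonds form, C9-S3 and N1-C4. C9-N2 drops to a single bond, and S3-C4 drops to a single bond.

The step drawn here, read from left to right, is a 1,3-dipolar cycloaddition of a diazo compound to a thiocarbonyl group.

What is the barrier of this one saddle point? Which kind of energy do we quote it in, and from which starting point do we count it? We need a convention on the board before we write anything down. The level is ωB97M-V/def2-TZVP//B3LYP-D3(BJ)/def2-SVP in the gas phase and the energies are given in electronic energy, unless something else is named; a barrier is counted from the separated molecules.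

The entry we begin with is a barrier in electronic energy above the separated molecules at ωB97M-V/def2-TZVP//B3LYP-D3(BJ)/def2-SVP in the gas phase that comes to 6.0 kcal/mol. Now we walk through the kinds of energy, one at a time. Next on the board goes a barrier in electronic energy with zero-point energy above the separated molecules at ωB97M-V/def2-TZVP//B3LYP-D3(BJ)/def2-SVP in the gas phase that comes to 7.4 kcal/mol. The enthalpy of activation is the enthalpy difference between the saddle point and its starting point, which is the electronic energy difference plus the zero-point and thermal terms. For this step we write a barrier in enthalpy above the separated molecules at ωB97M-V/def2-TZVP//B3LYP-D3(BJ)/def2-SVP in the gas phase that comes to 6.8 kcal/mol. The next column holds a barrier in free energy (harmonic, 1 atm) above the separated molecules at ωB97M-V/def2-TZVP//B3LYP-D3(BJ)/def2-SVP in the gas phase that comes to 19.9 kcal/mol. Beside it the calculation places a barrier in free energy (low modes after Grimme, 1 atm) above the separated molecules at ωB97M-V/def2-TZVP//B3LYP-D3(BJ)/def2-SVP in the gas phase that comes to 20.7 kcal/mol. Two further entries take up the standard state. One is a barrier in free energy (harmonic, 1 M) above the separated molecules at ωB97M-V/def2-TZVP//B3LYP-D3(BJ)/def2-SVP in the gas phase that comes to 18.0 kcal/mol. The other is a barrier in free energy (low modes after Grimme, 1 M) above the separated molecules at ωB97M-V/def2-TZVP//B3LYP-D3(BJ)/def2-SVP in the gas phase that comes to 18.8 kcal/mol.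

All of these stand on the separated molecules. What happens when we move the zero? The two partners also form a complex, a minimum at the reactant end of the path, and this gives us a second place to count from. Here we write a barrier in electronic energy above the complex of the two partners at ωB97M-V/def2-TZVP//B3LYP-D3(BJ)/def2-SVP in the gas phase that comes to 10.3 kcal/mol. Under it goes a barrier in enthalpy above the complex of the two partners at ωB97M-V/def2-TZVP//B3LYP-D3(BJ)/def2-SVP in the gas phase that comes to 9.8 kcal/mol. Then comes a barrier in free energy (harmonic, 1 atm) above the complex of the two partners at ωB97M-V/def2-TZVP//B3LYP-D3(BJ)/def2-SVP in the gas phase that comes to 13.9 kcal/mol. The last entry in this column is a barrier in free energy (low modes after Grimme, 1 atm) above the complex of the two partners at ωB97M-V/def2-TZVP//B3LYP-D3(BJ)/def2-SVP in the gas phase that comes to 12.8 kcal/mol.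

How far apart do the two zeros lie? Counted from the complex of the two partners the barrier in electronic energy at B3LYP-D3(BJ)/def2-SVP in the gas phase is 6.1 kcal/mol higher than counted from the separated molecules. Keep basis-set superposition in mind: with a double-zeta basis, partners that sit close use each other's basis functions, so the complex and the saddle point both come out a few kcal/mol too low relative to the separated molecules.

Where does the step lead? The path ends with a reaction energy of -19.8 kcal/mol in electronic energy between the minima at the two ends of the path at B3LYP-D3(BJ)/def2-SVP in the gas phase. The calculation also gives a reaction energy of -28.4 kcal/mol in electronic energy between the minima at the two ends of the path at ωB97M-V/def2-TZVP//B3LYP-D3(BJ)/def2-SVP in the gas phase.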